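Look at the reaction as drawn, and begin with what sits on the atoms that react: `C[C:2](=[O:1])[C:7](C1OCCO1)=[C:10]=[O:8].C[CH:3]=[O:4]>>C[C:2]1=[C:7](C2OCCO2)[C:10](=[O:8])[O:4][C@@H:3](C)[O:1]1`. The left-hand molecule, `C[C:2](=[O:1])[C:7](=[C:10]=[O:8])C1OCCO1`, has three carbons in a row that concern us: C2, C7 and C10. C2 is a ketone carbon: it bears a methyl group and is double-bonded to O1. And C7, in the middle, what does it bear? A dioxolane ring, a five-membered ring with two oxygens, attached through the carbon that stands between those two oxygens. That ring sits on C7, next to both C2 and C10. C10 is the ketene carbon, double-bonded to C7 and to O8, and those two bonds are all it has. The other partner, `C[CH:3]=[O:4]`, is acetaldehyde: its carbonyl carbon C3 bears a methyl group and one hydrogen, and O4 is its carbonyl oxygen. Methyl groups stand on C2 and on C3, the dioxolane ring stands on C7, and C10 and the two oxygens O1 and O4 carry no group at all.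

As drawn, from left to right, this step is a [4+2] cycloaddition of an alpha-oxoketene with a carbonyl compound to a 1,3-dioxin-4-one.

What has to happen to get from left to right? Two bonds form. O1-C3 joins the ketone oxygen to the aldehyde carbon, and C10-O4 joins the ketene carbon to the aldehyde oxygen. Which atoms make up the ring? Walk round the product, `C[C:2]1=[C:7](C2OCCO2)[C:10](=[O:8])[O:4][C@@H:3](C)[O:1]1`, and you meet C2, C7, C10, O4, C3 and O1, and then you are back at C2: six ring atoms. The bonds already there are redrawn as well. C2-C7 rises to a double bond. O1-C2 drops to a single bond. C7-C10 drops to a single bond. C3-O4 drops to a single bond. C10-O8 is drawn double on both sides. What do the reacting carbons carry in the product? C2 keeps its methyl group and C7 keeps the dioxolane ring, with the two of them now joined by the ring's double bond. C3 now bears a methyl group, a hydrogen, O1 and O4, four different groups, and the drawing gives this centre one definite configuration.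

Energies are electronic, at B3LYP-D3(BJ)/def2-SVP in the gas phase, counted from the complex of the two partners; how far a bond has come means the share made of its change in Wiberg bond order between the path's two ends.

12.3 kcal/mol up to the saddle point, -20.6 kcal/mol from end to end of the path.

At the saddle point O1-C3 measures 2.14 Å (bond order 0.19) and C10-O4 measures 2.04 Å (bond order 0.24).

The 179 steps of its class, computed alike, have a median of 23% for how far the two forming bonds have come at the saddle point, and eight of ten lie between 17% and 31%; here it is 22% on the mean: this step lies inside that span.

Cut in two at their median reaction energy, -23.6 kcal/mol, these steps part so: the more downhill half has its saddle points at a median of 21%, the other half at 26%: in this class the bonds have come less far at the saddle points of the more downhill steps; this step is of the less downhill half.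

Three classes computed alike, in the order of their median reaction energies, each with that median and with the median of how far the bonds have come at its saddle points: 104 steps of the kind a 1,5-electrocyclisation of a C-vinyl azomethine ylide: -41.0 kcal/mol, 31%; this step's own class, 179 steps: -23.6 kcal/mol, 23%; 60 steps of the kind a loss of carbon dioxide from a 4-alkylidene beta-lactone to an allene: -3.3 kcal/mol, 61%.

On a next step of this step's class allow for 8 points to either side of the class's median: eight of ten or more of its steps lie within that; less far the more downhill that next step is.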